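The forecaster pictured a three-atom unit of carbon, sulfur and oxygen meeting a triple bond. Before anything can be judged, the drawing has to be read, and the step as drawn is `CC(C)/[CH:1]=[S+:2]/[O-:5].C[C:3]#[CH:6]>>CC(C)[C@H:1]1[S:2][O:5][C:3](C)=[CH:6]1`. The step drawn here, read from left to right, is a 1,3-dipolar cycloaddition of a sulfine (a thiocarbonyl oxide) to an alkyne. Partner A is `CC(C)/[CH:1]=[S+:2]/[O-:5]`, which bears C1, S2 and O5, and partner B is `[CH:6]#[C:3]C`, which bears C3 and C6.

What can be read off without any calculation? C1 carries the isopropyl group and a hydrogen, and it is double-bonded to S2, which bears the formal positive charge. O5 sits on S2 and bears the formal negative charge. C3 carries the methyl group and C6 a hydrogen, with a triple bond between them. Two bonds have to form, C1-C6 and O5-C3. The product ring holds five atoms: C1, S2, O5, C3 and C6. C1-S2 drops to a single bond in the same step, and C3 and C6 keep a double bond in the ring.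

The forecaster judged the carbon-carbon contact to be the stronger one, and expected C1-C6 to be the more developed of the two new bonds. It reasoned that an unactivated alkyne would be meeting a fairly stable dipole, and that the loss of freedom in joining two molecules would add an entropic penalty to the free energy. The forecaster concluded that the strongly exothermic ring formation would place the transition state midway, and that it would be central.

What has to be known before any energy is a geometry. How long is the new carbon-carbon bond at the saddle point? The calculation places C1-C6 at 1.51 Å at the product end of the path and C1-C6 at 2.13 Å at the transition state. The forecast of 2.20 Å for C1-C6 was 0.07 Å too long, which counts as a hit. And the carbon-oxygen bond? The optimised structures have O5-C3 at 1.36 Å at the product end of the path and O5-C3 at 2.31 Å at the transition state. The forecast of 2.35 Å for O5-C3 was 0.04 Å too long, which counts as a hit.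

A distance alone is a weak witness, so the next thing to ask is how much bonding stands at those distances. Bond orders are Wiberg bond orders in the IAO basis and charges are IAO charges, at B3LYP-D3(BJ)/def2-SVP. The saddle point carries C1-C6 with a bond order of 0.38 at the transition state and O5-C3 with a bond order of 0.24. What of the bonds that were there from the start? The same structure has C1-S2 with a bond order of 1.32, S2-O5 with a bond order of 1.16 and C6-C3 with a bond order of 2.48. Has charge moved on the two atoms of the carbon-oxygen pair? The computed values set -0.80 e on O5 at the reactant end of the path beside -0.74 e on O5 at the transition state, and -0.01 e on C3 at the reactant end of the path beside 0.07 e on C3 at the transition state.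

Is there one saddle point or several on the way? The path has a single stage. How far along that path do the new bonds stand? C1-C6 has made 38% of its change in bond order at the transition state, and O5-C3 has made 22% of its change in bond order. On average the two forming bonds stand at 30% of their change in bond order. The blind forecast that the transition state would be central does not hold: the saddle point is early.

Where do the frontier orbitals of the partners lie? Partner A has the HOMO of partner A at -6.7 eV at B3LYP-D3(BJ)/def2-SVP and the LUMO of partner A at -1.9 eV at B3LYP-D3(BJ)/def2-SVP. Partner B has the HOMO of partner B at -7.3 eV at B3LYP-D3(BJ)/def2-SVP and the LUMO of partner B at 1.3 eV at B3LYP-D3(BJ)/def2-SVP. Which pairing of occupied and empty orbital is the closer? The gap from the HOMO of partner B to the LUMO of partner A at B3LYP-D3(BJ)/def2-SVP, 5.4 eV, is smaller than the gap from the HOMO of partner A to the LUMO of partner B at B3LYP-D3(BJ)/def2-SVP, 7.9 eV.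

Only now do energies come in, and their terms have to be fixed. Energies are given in free energy (low modes after Grimme, 1 atm) at ωB97M-V/def2-TZVP//B3LYP-D3(BJ)/def2-SVP in the gas phase, unless something else is named, and a barrier is counted from the separated molecules. What does it cost to bend the two molecules into their saddle-point shapes? The electronic distortion energy of partner A at B3LYP-D3(BJ)/def2-SVP in the gas phase, 13.0 kcal/mol, is larger than that of partner B, 8.8 kcal/mol. What comes back from the contact between them? The calculation finds an electronic interaction energy of -11.2 kcal/mol between the two distorted partners at the transition state at B3LYP-D3(BJ)/def2-SVP in the gas phase. The electronic climb itself comes out as a 10.7 kcal/mol barrier in electronic energy above the separated molecules at B3LYP-D3(BJ)/def2-SVP in the gas phase.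

Does a surrounding medium alter that climb? Going from the gas phase to the SMD (solvation model based on density) continuum model of acetonitrile at B3LYP-D3(BJ)/def2-SVP, in electronic energy, raises the barrier, counted from the separated molecules, by 2.6 kcal/mol. Going from the gas phase to the SMD (solvation model based on density) continuum model of toluene at B3LYP-D3(BJ)/def2-SVP, in electronic energy, raises the barrier, counted from the separated molecules, by 1.6 kcal/mol.

What does the whole step yield? Between its two ends stands a reaction energy of -37.0 kcal/mol in free energy (low modes after Grimme, 1 atm) between the separate, relaxed molecules of the two sides at ωB97M-V/def2-TZVP//B3LYP-D3(BJ)/def2-SVP in the gas phase.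

One question remains, and it is the one a sceptic would least leave to a single method: how high is the free-energy barrier? On the geometries optimised at B3LYP-D3(BJ)/def2-SVP, the saddle point's and those of the minima on both sides, the barrier in free energy (low modes after Grimme, 1 atm) above the separated molecules in the gas phase comes to 23.6 kcal/mol at B3LYP-D3(BJ)/def2-SVP, 30.4 kcal/mol at B3LYP/6-31G(d), 26.7 kcal/mol at M06-2X/6-31G(d), 23.0 kcal/mol at PBE0-D3(BJ)/def2-SVP and 33.8 kcal/mol at ωB97M-V/def2-TZVP. The blind forecast of 28.0 kcal/mol for the barrier in free energy (low modes after Grimme, 1 atm) above the separated molecules at ωB97M-V/def2-TZVP//B3LYP-D3(BJ)/def2-SVP in the gas phase was 5.8 kcal/mol too low.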